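`C[N+:3](C)([O-:8])[CH2:9]/[CH:4]=[CH:2]/c1cccc(F)c1`

One bond has to be made, C2-O8, and one has to be broken, C9-N3, in the reaction `C[N+:3](C)([O-:8])[CH2:9]/[CH:4]=[CH:2]/c1cccc(F)c1>>C[N:3](C)[O:8][C@@H:2](c1cccc(F)c1)[CH:4]=[CH2:9]`. As drawn, from left to right, this step is a [2,3]-Meisenheimer rearrangement of an allylic amine oxide. The reactant `C[N+:3](C)([O-:8])[CH2:9]/[CH:4]=[CH:2]/c1cccc(F)c1` is a neutral molecule with two formal charges: N3 carries the positive one and O8 the negative one. N3 has four substituents: two methyl groups, O8 and the methylene carbon C9. C9 is joined to C4, and C4 is joined by a double bond, drawn with E geometry, to C2. C9, C4 and C2 are thus an allyl unit, attached to nitrogen through its methylene end. C9 bears two hydrogens and C4 bears one. C2, at the other end of the unit, bears one hydrogen and an aryl group: a benzene ring with a fluorine atom meta to the ring carbon attached to C2. Read along the labels, the reacting atoms form the chain O8, N3, C9, C4, C2. The bond to be made joins the two ends of this five-atom chain, and the bond to be broken lies inside it, between N3 and C9. O8 stays bonded to N3. In the same step, C2-C4 drops to a single bond and C4-C9 rises to a double bond. New in the product `[CH2:9]=[CH:4][C@@H:2]([O:8][N:3](C)C)c1cccc(F)c1` are the C2-O8 bond and a terminal vinyl group, in which C9 is now a methylene end. C2 now bears O8, hydrogen, the aryl group and C4, and it is a stereocentre with the configuration as drawn. N3 now bears two methyl groups and O8, and both N3 and O8 are formally neutral.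

In this class one molecule passes through the saddle point; level, geometries and harmonic frequencies: B3LYP-D3(BJ)/def2-SVP; an ideal gas, 298.15 K, 1 atm; barriers count from the reactant at its lowest located minimum. A Gibbs free energy of activation adds to the electronic barrier the changes in zero-point energy, thermal enthalpy and, times minus the temperature, entropy. In electronic energy 9.2 kcal/mol, in free energy 7.3 kcal/mol: this reaction's correction comes to -1.9 kcal/mol. One molecule keeps its translation and nearly all its rotation: the entropy term alone comes to -0.2 kcal/mol. Over 33 counted reactions of the class: a median of -0.9 kcal/mol, -1.8 kcal/mol to -0.3 kcal/mol for four in five; here it lies under that range. A margin of 0.9 kcal/mol around the electronic barrier less 0.9 kcal/mol took in at least four in five of these reactions: keep it for a further reaction. Here: 9.2 kcal/mol less 0.9 kcal/mol leaves 8.3 kcal/mol, against 7.3 kcal/mol computed: 1.0 kcal/mol apart, outside the margin. B3LYP-D3(BJ)/def2-SVP puts this step's electronic barrier too low: on the same geometries ωB97M-V/def2-TZVP gives 20.4 kcal/mol.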